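The bonds to make and to break can be read straight off the drawn reaction: `Cl[C:6]([CH:10]=[C:4]=[O:2])=[O:1].[CH2:3]=[O:8]>>Cl[C:6]1=[CH:10][C:4](=[O:2])[O:8][CH2:3][O:1]1`. Two new bonds form, O1-C3 and C4-O8, and each joins one molecule to the other. As drawn, from left to right, this step is a [4+2] cycloaddition of an alpha-oxoketene with a carbonyl compound to a 1,3-dioxin-4-one.

The ketene molecule, `[O:2]=[C:4]=[CH:10][C:6](=[O:1])Cl`, is a three-carbon chain. C6 is the carbon of an acid chloride, carrying the chlorine and a double bond to O1. C10 stands in the middle with one hydrogen. C4 is the ketene carbon, double-bonded both to C10 and to O2. The other molecule, `[CH2:3]=[O:8]`, is formaldehyde: C3 carries two hydrogens and a double bond to O8, and nothing else sits on either atom.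

Four atoms of the ketene molecule make up the stretch that closes the ring: O1, C6, C10 and C4. The ends of this stretch are O1 and C4, and these are the atoms that pick up the new bonds. Formaldehyde brings C3 and O8. O1 bonds to C3 and C4 bonds to O8, so the formaldehyde oxygen ends up on the ketene carbon and the formaldehyde carbon ends up on the acid chloride oxygen.

Nothing breaks outright as drawn. The remaining changes are double bonds moving around the chain. C6-C10 rises to a double bond. O1-C6 drops to a single bond. C10-C4 drops to a single bond. C3-O8 drops to a single bond.

The product, `[O:2]=[C:4]1[CH:10]=[C:6](Cl)[O:1][CH2:3][O:8]1`, has a six-membered ring. Going round it, the atoms are O1, C6, C10, C4, O8 and C3, and then back to O1. C6 keeps its chlorine and now has its double bond to C10, which keeps its one hydrogen. C4 carries O2 as a carbonyl oxygen. C3, with its two hydrogens, sits between the ring oxygens O1 and O8. For anyone planning to use this ring, the chlorine stays in place on C6, ready on the ring carbon next to O1.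

A bond's progress is the share made of its change in Wiberg bond order from end to end of the path; the energies, electronic, in the gas phase, at B3LYP-D3(BJ)/def2-SVP, count from the complex of the two partners. The barrier comes to 6.0 kcal/mol, the reaction energy to -19.0 kcal/mol. The saddle point has O1-C3 at 2.16 Å (bond order 0.18) and C4-O8 at 1.95 Å (bond order 0.30). There the two forming bonds have come 25% of their way on the mean; in its class, 136 steps computed alike, the median is 24% and eight of ten lie between 19% and 32%: this step lies inside that span. Of these steps the half with a reaction energy of -22.6 kcal/mol or under has its saddle points at a median of 22%, the other half at 27%: in this class the bonds have come less far at the saddle points of the more downhill steps; this step is of the less downhill half. Three classes, computed alike and ordered by their median reaction energies, each with that median and, behind it, the median of how far the bonds have come at its saddle points: a transfer of two hydrogens from a dihydroarene to an alkene, drawn as one step, 33 steps: -39.0 kcal/mol, 40%; this step's class, 136 steps: -22.6 kcal/mol, 24%; a selenoxide syn elimination, 73 steps: -6.7 kcal/mol, 46%. In this step's class the bonds have come within 8 points of the class's median in eight of ten or more of the steps: so much to allow for on a next step of the class; less far the more downhill that next step is.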